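Which groups sit on the reacting atoms? The step as drawn is `CC[N+:7](=[CH2:4])[O-:8].CCC/[CH:5]=[CH:1]\C>>CCC[C@H:5]1[O:8][N:7](CC)[CH2:4][C@H:1]1C`. On the left, C4 is a methylene end, double-bonded to N7. N7 bears an ethyl group and a formal positive charge, and O8 on N7 bears a formal negative charge. In the other molecule, C1 carries a methyl group and C5 a propyl group, and the two are joined by a double bond, cis as drawn.

Which bonds must change? Two bonds form, C4-C1 and O8-C5. C1-C5 drops to a single bond, and C4-N7 drops to a single bond. The product is a ring of five atoms, running C1, C4, N7, O8, C5, with the ethyl group still on N7 and the methyl and propyl groups still on C1 and C5. The step drawn here, read from left to right, is a 1,3-dipolar cycloaddition of a nitrone to an alkene. The transition state discussed from here on is exo.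

What should such a step cost, and what should it release? The forecaster reasoned that the alkene was cis and unactivated, with no strong electronic pull. It expected a somewhat higher barrier than a terminal alkene would face, because the second substituent would stand in the way of both forming bonds. It reasoned that two pi bonds would be traded for two sigma bonds. It argued that the new ring would temper that gain, and that the loss of substitution on the alkene would temper it too. The step should be clearly exothermic in electronic energy.

How high is the barrier in the calculation? The setting, unless another is named: electronic energy, ωB97M-V/def2-TZVP//B3LYP-D3(BJ)/def2-SVP, the gas phase, with a barrier measured from the separated molecules. The calculation gives a barrier of 11.9 kcal/mol in electronic energy above the separated molecules at ωB97M-V/def2-TZVP//B3LYP-D3(BJ)/def2-SVP in the gas phase. The blind forecast of 17.0 kcal/mol for the barrier in electronic energy above the separated molecules at ωB97M-V/def2-TZVP//B3LYP-D3(BJ)/def2-SVP in the gas phase came out 5.1 kcal/mol too high.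

What do other levels make of the same saddle point? With the saddle point and the minima on both sides kept as optimised at B3LYP-D3(BJ)/def2-SVP, the barrier in electronic energy above the separated molecules in the gas phase comes to 6.9 kcal/mol at B3LYP-D3(BJ)/def2-SVP, 7.2 kcal/mol at B3LYP-D3(BJ)/6-31G(d), 11.9 kcal/mol at B3LYP-D3(BJ)/def2-TZVP, 13.0 kcal/mol at M06-2X/def2-TZVP and 11.9 kcal/mol at ωB97M-V/def2-TZVP. Each of those values can be set beside the level of the geometries, one at a time. Set against B3LYP-D3(BJ)/def2-SVP, B3LYP-D3(BJ)/6-31G(d)//B3LYP-D3(BJ)/def2-SVP moves the barrier, counted from the separated molecules, by 0.3 kcal/mol: the two values count as about the same; both barriers are in electronic energy in the gas phase. Next, set against B3LYP-D3(BJ)/def2-SVP, B3LYP-D3(BJ)/def2-TZVP//B3LYP-D3(BJ)/def2-SVP raises the barrier, counted from the separated molecules, by 5.0 kcal/mol; both barriers are in electronic energy in the gas phase. Finally, set against B3LYP-D3(BJ)/def2-SVP, M06-2X/def2-TZVP//B3LYP-D3(BJ)/def2-SVP raises the barrier, counted from the separated molecules, by 6.1 kcal/mol; both barriers are in electronic energy in the gas phase.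

Where does the step lead? The path ends with a reaction energy that comes to -29.0 kcal/mol in electronic energy between the minima at the two ends of the path at ωB97M-V/def2-TZVP//B3LYP-D3(BJ)/def2-SVP in the gas phase. The same path carries a reaction energy that comes to -23.3 kcal/mol in electronic energy between the minima at the two ends of the path at B3LYP-D3(BJ)/def2-SVP in the gas phase. The step has a reaction energy that comes to -35.1 kcal/mol in electronic energy between the separate, relaxed molecules of the two sides at ωB97M-V/def2-TZVP//B3LYP-D3(BJ)/def2-SVP in the gas phase. The blind forecast of -30.0 kcal/mol for the reaction energy in electronic energy between the separate, relaxed molecules of the two sides at ωB97M-V/def2-TZVP//B3LYP-D3(BJ)/def2-SVP in the gas phase came out 5.1 kcal/mol too high.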